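In `C[N+:1](=[CH2:4])[N-:7]C(=O)C(F)(F)F.CC(=O)O[CH:2]=[CH2:9]>>CC(=O)O[C@@H:2]1[CH2:4][N:1](C)[N:7](C(=O)C(F)(F)F)[CH2:9]1`, the first partner carries a methyl group on the cationic N1, an unsubstituted methylene end at C4 and a trifluoroacetyl group on the anionic N7. In the alkene, C2 bears an acetoxy group and C9 is an unsubstituted methylene end. As drawn, from left to right, this step is a 1,3-dipolar cycloaddition of an azomethine imine to an alkene. Two bonds form, C4-C2 and N7-C9, while C4-N1 drops to a single bond and C2-C9 drops to a single bond. The product `CC(=O)O[C@@H]1CN(C)N(C(=O)C(F)(F)F)C1` contains a five-membered ring with two adjacent nitrogen atoms.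

The forecaster reasoned that the trifluoroacetyl group would lower the highest occupied orbital of the dipole. It mistakenly held that this should slow addition to an electron-rich alkene, and so expected the dominant orbital interaction to be weak; in fact such an alkene interacts mainly with the dipole's lowest unoccupied orbital, which the group also lowers, strengthening that interaction. The forecaster argued that exchanging the alkene double bond and the formal carbon-nitrogen double bond for two new single bonds would make the step exothermic. It reasoned that lost delocalisation into the trifluoroacetyl group and lost acetate conjugation would temper that gain.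

The setting, unless another is named: electronic energy, ωB97M-V/def2-TZVP//B3LYP-D3(BJ)/def2-SVP, the gas phase, with a barrier measured from the separated molecules. How high is the climb to the saddle point? The step has a barrier that comes to 11.6 kcal/mol above the separated molecules, in electronic energy at ωB97M-V/def2-TZVP//B3LYP-D3(BJ)/def2-SVP in the gas phase. The blind forecast of 22.0 kcal/mol for the barrier in electronic energy above the separated molecules at ωB97M-V/def2-TZVP//B3LYP-D3(BJ)/def2-SVP in the gas phase proved 10.4 kcal/mol too high.

The same saddle point can be quoted with other numbers. Level after level on the same structures (the saddle point and the minima on both sides, from B3LYP-D3(BJ)/def2-SVP), the barrier in electronic energy above the separated molecules in the gas phase reads 4.9 kcal/mol at B3LYP-D3(BJ)/def2-SVP, 13.9 kcal/mol at B3LYP/6-31G(d), 12.6 kcal/mol at ωB97X-D/def2-TZVP and 11.6 kcal/mol at ωB97M-V/def2-TZVP. Two shifts relate these values to the level of the geometry. In the first, going from B3LYP-D3(BJ)/def2-SVP to B3LYP/6-31G(d)//B3LYP-D3(BJ)/def2-SVP, in electronic energy in the gas phase, raises the barrier, counted from the separated molecules, by 9.0 kcal/mol. In the second, going from B3LYP-D3(BJ)/def2-SVP to ωB97X-D/def2-TZVP//B3LYP-D3(BJ)/def2-SVP, in electronic energy in the gas phase, raises the barrier, counted from the separated molecules, by 7.7 kcal/mol.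

Where does the step lead? The path has a reaction energy that comes to -41.3 kcal/mol between the minima at the two ends of the path, in electronic energy at ωB97M-V/def2-TZVP//B3LYP-D3(BJ)/def2-SVP in the gas phase. The same path shows a reaction energy that comes to -37.7 kcal/mol between the minima at the two ends of the path, in electronic energy at B3LYP-D3(BJ)/def2-SVP in the gas phase. The step has a reaction energy that comes to -47.5 kcal/mol between the separate, relaxed molecules of the two sides, in electronic energy at ωB97M-V/def2-TZVP//B3LYP-D3(BJ)/def2-SVP in the gas phase. The blind forecast of -36.0 kcal/mol for the reaction energy in electronic energy between the separate, relaxed molecules of the two sides at ωB97M-V/def2-TZVP//B3LYP-D3(BJ)/def2-SVP in the gas phase proved 11.5 kcal/mol too high.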